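Which bonds have to be made and broken in `C[C:5](C#N)=[N+:1]=[N-:6].C1CC[C:2](=[S:3])C1>>C[C@@:5]1(C#N)[N:1]=[N:6][C:2]2(CCCC2)[S:3]1`, and where does the barrier of this step stand among its like? As drawn, from left to right, this step is a 1,3-dipolar cycloaddition of a diazo compound to a thiocarbonyl group.

Two bonds have to be made. C5-S3 forms between the carbon end of the diazo compound and the sulfur, and N6-C2 forms between its nitrogen end and the thiocarbonyl carbon. None of the pairs of atoms bonded in the reactants comes apart. C5-N1 drops to a single bond, and S3-C2 drops to a single bond. N1-N6 is drawn as a double bond on both sides of the arrow.

One molecule is the diazo compound, drawn with a chain of three reacting atoms: C5, N1 and N6. C5 bears a methyl group and a cyano group and is doubly bonded to N1. N1 is the middle nitrogen, with a formal positive charge, and N6 is the terminal nitrogen, with a formal negative charge. The other molecule is a thioketone built on a saturated ring of five carbon atoms, four of them methylene groups. C2 is the remaining ring atom; it bears two of those methylene groups and is doubly bonded to S3, a terminal atom.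

The product holds a new five-membered ring of C5, N1, N6, C2 and S3, and N1 and N6 carry no formal charge. C2 is now a spiro centre bearing S3 and N6, shared with the carbon ring. C5 is a stereocentre as drawn, bearing the methyl group, the cyano group, S3 and N1.

On geometries from B3LYP-D3(BJ)/def2-SVP throughout: electronic energies in the gas phase, with barriers from the separated molecules. -1.5 kcal/mol: by so much this step's barrier moves from M06-2X/def2-TZVP, 10.5 kcal/mol, to ωB97M-V/def2-TZVP, 9.0 kcal/mol. Its class, 34 steps computed alike, has a median of -1.2 kcal/mol for that change, with eight of ten from -1.7 kcal/mol to -0.5 kcal/mol: this step lies inside that span. A next step of this class computed alike: its barrier at M06-2X/def2-TZVP plus the class's median, give or take 0.7 kcal/mol, is what to expect at ωB97M-V/def2-TZVP: it held in eight of ten or more of these steps. For this step too the sum came within the allowance: 9.3 kcal/mol, 0.3 kcal/mol from its barrier at ωB97M-V/def2-TZVP; without the median added the miss is 1.5 kcal/mol; this step is itself among the 34 steps counted.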